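The forecaster judged the alkene to be unactivated at first sight. The step as drawn is `Clc1ccc([N:5]=[N+:1]=[N-:6])cc1.C/[CH:7]=[CH:2]/CC#N>>C[C@@H:7]1[N:6]=[N:1][N:5](c2ccc(Cl)cc2)[C@H:2]1CC#N`.

As drawn, from left to right, this step is a 1,3-dipolar cycloaddition of an azide to an alkene.

Partner A is `[N-:6]=[N+:1]=[N:5]c1ccc(Cl)cc1`, which bears N1, N5 and N6, and partner B is `C/[CH:7]=[CH:2]/CC#N`, which bears C2 and C7.

What do the structures show? The azide chain runs N5, N1, N6: N5 carries the chlorophenyl ring and N6 is the terminal nitrogen. The chlorine stands on the ring carbon opposite N5. On the alkene, C7 bears a methyl group and C2 bears a cyanomethyl group. The new bonds are N5-C2 and N6-C7, and a ring of five atoms closes in the product. C2-C7 drops to a single bond, and so does N5-N1. In the product, N6 and N1 are joined by a double bond, and N5 keeps its aryl ring. The methyl and cyanomethyl groups end up on neighbouring ring carbons.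

How should the two forming bonds compare? The forecaster mistook N6 for the more nucleophilic end, which in an azide is the substituted nitrogen, here N5. It expected N6-C7 to be the shorter forming bond and N5-C2 the longer.

Where on the path should the saddle point lie? The forecaster reasoned that both forming bonds would remain stretched beyond their final single-bond lengths. It assumed that azide and alkene would stay close to their starting shapes. It concluded that the transition state would lie in the central region of the path.

How high should the climb be? The forecaster reasoned that methyl and cyanomethyl would act as ordinary alkyl groups. It thought that the cyano group would pull only weakly from one carbon away. It expected a plain internal alkene to be a sluggish partner. It thought the chlorine would have a small effect on the azide. It also reasoned that the lost translational and rotational freedom of a bimolecular step would add to the free-energy barrier.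

What does the calculation make of the forming bonds? The path has a single stage. Its saddle point has N6-C7 measuring 2.08 Å at the transition state. The forecast of 2.12 Å for N6-C7 turned out 0.04 Å too long, which counts as a hit. The other new bond shows N5-C2 measuring 2.17 Å. The forecast of 2.30 Å for N5-C2 turned out 0.13 Å too long, which counts as a hit. Set side by side, N5-C2 at the transition state, 2.17 Å, is longer than N6-C7, 2.08 Å. The closed ring has N6-C7 measuring 1.48 Å at the product end of the path and N5-C2 measuring 1.46 Å.

In this account, charges are IAO charges and bond orders are Wiberg bond orders in the IAO basis, at B3LYP-D3(BJ)/def2-SVP. How far have the bonds travelled at the saddle point? The new contacts carry a bond order of 0.39 for N6-C7 at the transition state and a bond order of 0.32 for N5-C2. The bonds inside the two partners stand at a bond order of 1.50 for C2-C7, a bond order of 1.37 for N5-N1 and a bond order of 2.09 for N6-N1. On the scale from one end of the path to the other, N6-C7 stands at 40% of its change in bond order. On that same scale, N5-C2 stands at 33% of its change in bond order. The two forming bonds have made 36% of their change in bond order on average. The blind forecast that the transition state would be central does not hold: the saddle point is early.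

How much charge has moved between the partners at that point? Partner B has given up 0.08 e of charge at the transition state. On the other side of the pair, partner A has taken up 0.08 e of charge at the transition state.

Now the energies. What follows is free energy (low modes after Grimme, 1 atm) at ωB97M-V/def2-TZVP on geometries from B3LYP-D3(BJ)/def2-SVP in the gas phase, with each barrier counted from the separated molecules, wherever nothing else is named. What do the frontier orbitals of the partners look like? Partner A has the HOMO of partner A at -6.4 eV at B3LYP-D3(BJ)/def2-SVP and the LUMO of partner A at -1.3 eV at B3LYP-D3(BJ)/def2-SVP. Partner B has the HOMO of partner B at -7.2 eV at B3LYP-D3(BJ)/def2-SVP and the LUMO of partner B at 0.1 eV at B3LYP-D3(BJ)/def2-SVP. Across the pair, the gap from the HOMO of partner B to the LUMO of partner A at B3LYP-D3(BJ)/def2-SVP, 5.9 eV, is smaller than the gap from the HOMO of partner A to the LUMO of partner B at B3LYP-D3(BJ)/def2-SVP, 6.4 eV.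

What does it cost to bring the partners into the shape of the saddle point? The electronic distortion energy of partner B at B3LYP-D3(BJ)/def2-SVP in the gas phase, 9.6 kcal/mol, is smaller than that of partner A, 23.8 kcal/mol. The balance of the electronic terms runs as follows: the 23.8 kcal/mol of electronic energy to distort partner A, the 9.6 kcal/mol of electronic energy to distort partner B and the electronic interaction energy of -20.4 kcal/mol between them add up to the barrier of 13.0 kcal/mol in electronic energy above the separated molecules at B3LYP-D3(BJ)/def2-SVP in the gas phase.

What remains is the height of the climb for the step as a whole. The overall step carries a reaction energy of -12.7 kcal/mol between the separate, relaxed molecules of the two sides, in free energy (low modes after Grimme, 1 atm) at ωB97M-V/def2-TZVP//B3LYP-D3(BJ)/def2-SVP in the gas phase. The climb itself comes out as a barrier of 34.7 kcal/mol above the separated molecules, in free energy (low modes after Grimme, 1 atm) at ωB97M-V/def2-TZVP//B3LYP-D3(BJ)/def2-SVP in the gas phase. The blind forecast of 30.0 kcal/mol for the barrier in free energy (low modes after Grimme, 1 atm) above the separated molecules at ωB97M-V/def2-TZVP//B3LYP-D3(BJ)/def2-SVP in the gas phase turned out 4.7 kcal/mol too low.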